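I start with what sits on the reacting atoms. The azide is `C[Si](C)(C)C[N:1]=[N+:6]=[N-:9]`. N1 bears a methylene carbon, and that carbon bears the trimethylsilyl group. N6 is the central nitrogen and bears nothing. N9 is the terminal nitrogen and bears nothing either. The alkyne is `C[C:7]#[C:5]Br`. C5 carries the bromine. C7 carries the methyl group. The two alkyne carbons differ in that one substituent and in nothing else.

Each alkyne carbon must bond to one end of the azide. I see two ways to pair them, and no third. The question is plain regiochemistry: which end meets which carbon.

Take one pairing. N1-C7 forms and N9-C5 forms: `C[Si](C)(C)C[N:1]=[N+:6]=[N-:9].C[C:7]#[C:5]Br>>C[Si](C)(C)C[n:1]1[n:6][n:9][c:5](Br)[c:7]1C`. The bromine then sits on the ring carbon bonded to the terminal nitrogen, in `Cc1c(Br)nnn1C[Si](C)(C)C`. I call this the bromo-bearing carbon at terminal nitrogen path.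

Take the other pairing. N1-C5 forms and N9-C7 forms: `C[Si](C)(C)C[N:1]=[N+:6]=[N-:9].C[C:7]#[C:5]Br>>C[Si](C)(C)C[n:1]1[n:6][n:9][c:7](C)[c:5]1Br`. The bromine then sits on the ring carbon bonded to the substituted nitrogen, in `Cc1nnn(C[Si](C)(C)C)c1Br`. I call this the bromo-bearing carbon at substituted nitrogen path. On both paths the reacting atoms form a ring of five atoms at the transition state.

The forecaster reasoned that neither partner was strongly activated and that the two paths should lie close together. The forecaster thought that N1 would carry the largest share of nucleophilic character and that N9 would be the electrophilic end. The forecaster reasoned that the bromine would concentrate accepting character on C5 and push nucleophilic character onto C7. It judged that the best polar match would be N1 with C5 and N9 with C7. The forecaster thought that bromine beside the substituted nitrogen would carry a penalty from the group on N1. It judged that this penalty should leave the electronic preference standing. The forecaster expected that the path forming N1-C5 and N9-C7 would have the lower barrier and that the gap to the other path would be narrow.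

Energies now: unless something else is named, an energy here is an electronic energy at ωB97M-V/def2-TZVP on geometries from B3LYP-D3(BJ)/def2-SVP in the gas phase, and a barrier is counted from the separated molecules. The blind forecast that the bromo-bearing carbon at substituted nitrogen path would have the lower barrier holds: the barrier in electronic energy above the separated molecules at ωB97M-V/def2-TZVP//B3LYP-D3(BJ)/def2-SVP in the gas phase on the bromo-bearing carbon at terminal nitrogen path, 20.7 kcal/mol, is higher than that on the bromo-bearing carbon at substituted nitrogen path, 19.6 kcal/mol. As for the size of the gap, the blind forecast of 1.5 kcal/mol for the gap by which the bromo-bearing carbon at substituted nitrogen path would lie below the other, both barriers taken in electronic energy above the separated molecules at ωB97M-V/def2-TZVP//B3LYP-D3(BJ)/def2-SVP in the gas phase, came out 0.4 kcal/mol too large, which counts as a hit.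

How far has each new bond come at the saddle point? The bond orders are of Wiberg's kind, in the IAO basis, at B3LYP-D3(BJ)/def2-SVP. I take the bromo-bearing carbon at terminal nitrogen path and begin at the substituted nitrogen. N1-C7 has covered 20% of the way to its product bond order at the transition state of the bromo-bearing carbon at terminal nitrogen path. Now the new bond at the terminal nitrogen on that path. N9-C5 has covered 20% of the way to its product bond order. I set the pair side by side. N9-C5 and N1-C7 are about equally far along at the transition state of the bromo-bearing carbon at terminal nitrogen path.

I cross to the other path and again begin at the substituted nitrogen. N1-C5 has covered 21% of the way to its product bond order at the transition state of the bromo-bearing carbon at substituted nitrogen path. Now the new bond at the terminal nitrogen. N9-C7 has covered 19% of the way to its product bond order at the transition state of the bromo-bearing carbon at substituted nitrogen path. Again I set the pair side by side. At the transition state of the bromo-bearing carbon at substituted nitrogen path, N1-C5 and N9-C7 are about equally far along.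

Where do the two saddle points sit on the way from reactants to product? The transition state is early in both paths. And how do the two paths compare in their forming bonds? The two paths are about the same in the mean share of their change in bond order that the two forming bonds have made and the synchronicity, all at the transition state.

I set the two barriers against each other now. The bromo-bearing carbon at substituted nitrogen path is favoured over the bromo-bearing carbon at terminal nitrogen path, of the paths computed. In numbers, the barrier in electronic energy above the separated molecules at ωB97M-V/def2-TZVP//B3LYP-D3(BJ)/def2-SVP in the gas phase of the bromo-bearing carbon at terminal nitrogen path lies 1.1 kcal/mol above that of the bromo-bearing carbon at substituted nitrogen path.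

Next I look at the products of both paths. The reaction energy in electronic energy between the separate, relaxed molecules of the two sides at ωB97M-V/def2-TZVP//B3LYP-D3(BJ)/def2-SVP in the gas phase on the bromo-bearing carbon at substituted nitrogen path, -79.6 kcal/mol, and that on the bromo-bearing carbon at terminal nitrogen path, -80.6 kcal/mol, are about the same.

One more pair of barriers remains, from the calculation that supplied the geometries. The barrier in electronic energy above the separated molecules at B3LYP-D3(BJ)/def2-SVP in the gas phase on the bromo-bearing carbon at substituted nitrogen path, 13.5 kcal/mol, is lower than that on the bromo-bearing carbon at terminal nitrogen path, 15.2 kcal/mol.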